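The question: how high is the barrier of the step below at each of three levels of theory, and what is its reaction energy at each?

Start with the structures. In `COC(=O)[CH:4]=[N+:1]=[N-:5]` C4 carries the ester group and one hydrogen. A chain of two nitrogens runs from it, C4 to N1 and N1 to N5, with the formal positive charge on N1 and the formal negative charge on N5. In `O=C(C(F)(F)F)[C:6]1=[CH:8]CCC1` C6 and C8 are the two carbons of the double bond in a ring of five carbons. C6 carries the trifluoroacetyl group, a carbonyl with a trifluoromethyl group on it, and C8 carries one hydrogen.

The step as drawn is `COC(=O)[CH:4]=[N+:1]=[N-:5].O=C(C(F)(F)F)[C:6]1=[CH:8]CCC1>>COC(=O)[C@@H:4]1[N:1]=[N:5][C@:6]2(C(=O)C(F)(F)F)CCC[C@H:8]12`. As drawn, from left to right, this step is a 1,3-dipolar cycloaddition of a diazo compound to an alkene. Reading the two sides, C4-C8 and N5-C6 are the two new bonds, and C4, N1, N5, C6 and C8 make up a ring of five atoms in the product. C4-N1 drops to a single bond, and C8-C6 drops to a single bond. In the product the ester group stands on C4 and the trifluoroacetyl group on C6, next to N5.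

The saddle point and the minima on both sides were optimised at B3LYP-D3(BJ)/def2-SVP, and the other levels are single points on those structures. At the saddle point the reacting atoms form a ring of five atoms. The level is B3LYP-D3(BJ)/def2-SVP in the gas phase, the energies are given in electronic energy and a barrier is counted from the separated molecules, unless something else is named. What does the dispersion term do to the barrier? What does going to M06-2X/def2-TZVP do to it? And what height stands at each level?

First comes the dispersion term. At B3LYP-D3(BJ)/def2-SVP, in electronic energy, the D3(BJ) dispersion term lowers the barrier, counted from the separated molecules, by 10.9 kcal/mol. Next stands M06-2X/def2-TZVP, with another functional and another basis set. Going from B3LYP-D3(BJ)/def2-SVP to M06-2X/def2-TZVP//B3LYP-D3(BJ)/def2-SVP, in electronic energy in the gas phase, raises the barrier, counted from the separated molecules, by 7.1 kcal/mol.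

With both shifts stated, the barriers themselves come in that order of levels. With the saddle point and the minima on both sides kept as optimised at B3LYP-D3(BJ)/def2-SVP, the barrier in electronic energy above the separated molecules in the gas phase comes to 7.9 kcal/mol at B3LYP-D3(BJ)/def2-SVP, 18.8 kcal/mol at B3LYP/def2-SVP and 15.0 kcal/mol at M06-2X/def2-TZVP.

Now the other end of the path, the product set against the reactants. The calculation arrives at a reaction energy of -21.6 kcal/mol between the separate, relaxed molecules of the two sides, in electronic energy at B3LYP-D3(BJ)/def2-SVP in the gas phase. The first single point returns a reaction energy of -11.3 kcal/mol between the separate, relaxed molecules of the two sides, in electronic energy at B3LYP/def2-SVP//B3LYP-D3(BJ)/def2-SVP in the gas phase. The second single point returns a reaction energy of -21.7 kcal/mol between the separate, relaxed molecules of the two sides, in electronic energy at M06-2X/def2-TZVP//B3LYP-D3(BJ)/def2-SVP in the gas phase.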